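What is there at the reactant end of the path, before any bond has started to change? There is one molecule, `COC(=O)Oc1cccc(-[c:5]2[n:3][s:1][c:6](=O)[o:2]2)c1`. Its benzene ring carries two substituents, and a single unsubstituted ring carbon stands between the two ring carbons that bear them. One substituent is a methyl carbonate group, joined to the benzene ring through oxygen. The other is a five-membered ring. The step as drawn is `COC(=O)Oc1cccc(-[c:5]2[n:3][s:1][c:6](=O)[o:2]2)c1>>COC(=O)Oc1cccc([C:5]#[N+:3][S-:1])c1.O=[C:6]=[O:2]`. As drawn, from left to right, this step is a loss of carbon dioxide from a 1,3,4-oxathiazol-2-one to a nitrile sulfide.

What is linked to what in the five-membered ring? Going round it, C5 is bonded to N3, N3 to S1, S1 to C6, C6 to O2, and O2 back to C5. The ring therefore holds two carbons, one nitrogen, one sulfur and one oxygen.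

What do the reacting atoms bear? C5 bears the benzene ring. C6 bears a carbonyl oxygen outside the five-membered ring. N3, S1 and O2 bear no group at all. The methyl carbonate group stands on no reacting atom: its oxygen is attached to a benzene carbon other than the one bonded to C5.

Which bonds break? Two bonds of the five-membered ring break: C5-O2 and S1-C6. These two bonds share no atom, so the ring comes apart into two pieces. One piece holds C5, N3 and S1 with the benzene ring. The other holds C6, O2 and the carbonyl oxygen. No bond forms between atoms that were apart in the reactant.

What do the two pieces become? The first is `COC(=O)Oc1cccc([C:5]#[N+:3][S-:1])c1`, a chain of three atoms on the benzene ring. In this drawn structure C5 and N3 are joined by a triple bond, N3 has a positive formal charge and S1 a negative one. The benzene ring stays on C5, and the methyl carbonate group is the same as in the reactant. The second is `O=[C:6]=[O:2]`, carbon dioxide, with C6 between O2 and the former carbonyl oxygen, each joined to it by a double bond.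

Energies are electronic, at B3LYP-D3(BJ)/def2-SVP in the gas phase, counted from the minimum at the reactant end of the path; how far a bond has come means the share made of its change in Wiberg bond order between the path's two ends. 34.1 kcal/mol is the barrier, +8.7 kcal/mol the reaction energy. The saddle point has C5-O2 at 2.04 Å (bond order 0.27) and S1-C6 at 2.21 Å (bond order 0.51). There the two breaking bonds have come 62% of their way on the mean; in its class, 144 steps computed alike, the median is 62% and eight of ten lie between 61% and 62%: this step lies at the upper edge of that span, within a point of its end. Halved at the median of their reaction energies, +8.4 kcal/mol, these steps show a median of 62% at the saddle points of the less uphill half and of 62% in the other half: within a point of each other: in this class the two halves do not part; this step is of the more uphill half. Three classes, computed alike and ordered by their median reaction energies, each with that median and, behind it, the median of how far the bonds have come at its saddle points: 120 steps of the kind a 1,3-dipolar cycloaddition of a nitrile oxide to an alkyne: -76.2 kcal/mol, 18%; 69 steps of the kind a ring closure of an alpha-diazoimine to a 1,2,3-triazole: -21.5 kcal/mol, 20%; this step's own class, 144 steps: +8.4 kcal/mol, 62%. Of every 100 steps of this step's class 100 have the bond in C5-O2's place further along at the saddle point, 0 the one in S1-C6's place, and in 0 the two are level or no call can be made; in this step C5-O2 is the further along. Within one point of the median of this step's class: there lie eight of ten or more of its steps, and so much a next step of the class has to allow for. With the geometries unchanged, a better level, ωB97M-V/def2-TZVP, gives this step a barrier of 42.0 kcal/mol. ωB97M-V/def2-TZVP also gives this step a reaction energy of +17.6 kcal/mol, though it may overshoot there. At ωB97M-V/def2-TZVP the median reaction energy for this step's class would be about +17 kcal/mol in place of +8.4 kcal/mol.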